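`[H]/N=[CH:5]\[C:1](C)=[CH2:8]`

Start with the bonds to be made and broken, C8-H5 and C5-H5, and read them off the reaction as drawn: `[H]/N=[CH:5]\[C:1](C)=[CH2:8]>>C[C:1]([CH3:8])=[C:5]=N`. The steps classed with this one are steps that start from one molecule, taken from a public data set and computed anew; they share one pattern of bonds with it: a carbon-hydrogen bond forms, a carbon-hydrogen bond breaks, a carbon-carbon single bond becomes a double bond and a carbon-carbon double bond becomes a single bond. The class takes in which changing bonds share an atom and leaves out all else in a structure; in size the members go up to 8 non-hydrogen atoms.

What is the reactant? It is an imine whose nitrogen carries one hydrogen and a double bond to C5. C5 bears H5 and a single bond to C1, and C1 bears a methyl group and a double bond to C8, a methylene end. Which atom gives up the hydrogen, and which takes it? C5-H5 breaks and C8-H5 forms, with H5 passing between the two carbons that flank C1. At the saddle point the reacting atoms C1, C5, H5 and C8 form a ring of four atoms. What happens to the carbon skeleton? C1-C5 rises to a double bond and C1-C8 drops to a single bond. And what is new in the product? It is a ketenimine: C5 bears no hydrogen and stands between two double bonds, one to C1 and one to nitrogen, and C8 is now a methyl group, the second on C1.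

On geometries from B3LYP-D3(BJ)/def2-SVP throughout: electronic energies in the gas phase, with barriers from the minimum at the reactant end of the path. 78.4 kcal/mol at B3LYP/def2-SVP, 79.0 kcal/mol at B3LYP-D3(BJ)/def2-SVP: this step's barrier moves by +0.6 kcal/mol between the two. For that change the class's median is -0.1 kcal/mol over 194 steps computed alike; eight of ten lie between -0.6 kcal/mol and +0.3 kcal/mol; this step lies over the upper end of that span. From B3LYP/def2-SVP to B3LYP-D3(BJ)/def2-SVP the class hardly moves in the median, by -0.1 kcal/mol; a next step of this class computed alike is best given the allowance: 0.5 kcal/mol around its barrier at B3LYP/def2-SVP with the median added, which held for eight of ten or more of the counted steps. This step's own barriers, 78.4 kcal/mol at B3LYP/def2-SVP and 79.0 kcal/mol at B3LYP-D3(BJ)/def2-SVP, differ by 0.6 kcal/mol; with the median added the sum reads 78.3 kcal/mol and misses by 0.7 kcal/mol: outside the allowance; here the barrier at B3LYP/def2-SVP taken as it is lies nearer than the sum. The 194 steps counted include this step.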